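Here is the job. In `C[S@+:4]([CH-:8]C#N)[CH:3]1CCC[CH2:7]1>>C[S:4][CH2:8]C#N.C1C[CH:3]=[CH:7]C1` I have to make H7-C8 and break H7-C7 and C3-S4. That is three bonds, one forming and two breaking.

I take the left side atom by atom. S4 carries a formal plus charge and three carbon groups: a methyl, C8 and C3. C8 carries a formal minus charge, a cyano group and one hydrogen of its own. C3 is a member of a saturated five-membered ring, and C7 is its neighbour in that ring. H7 is bonded to C7. So H7 has to pass from C7 to C8, and S4 has to part from C3 and keep C8 and the methyl.

On the right I get two molecules. One is `C[S:4][CH2:8]C#N`, where S4 holds the methyl and C8, and C8 holds the former H7 through a new bond. The other is `[CH:7]1=[CH:3]CCC1`, a five-membered ring in which C7-C3 rises to a double bond. Both carry no formal charge.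

The step drawn here, read from left to right, is an alpha',beta elimination of a free sulfonium ylide over five centres, the ylide carbon taking the beta hydrogen, giving an alkene and a sulfide.

I settle my terms now. By bond order is meant the Wiberg bond order in the IAO basis, by charge the IAO charge. Unless something else is named, an energy here is an electronic energy at B3LYP-D3(BJ)/def2-SVP in the gas phase and a barrier is counted from the minimum at the reactant end of the path.

I look at H7-C8, H7-C7 and C3-S4. The point at 3% of the stretch of the path in which the bonds change has an electronic energy at B3LYP-D3(BJ)/def2-SVP in the gas phase of 4.8 kcal/mol above the minimum at the reactant end of the path, with 2.28 Å for H7-C8 (bond order 0.03), 1.11 Å for H7-C7 (0.91), 2.01 Å for C3-S4 (0.71).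

Where does the transition state lie? The transition state comes at 58% of the stretch of the path in which the bonds change.

How far have the three bonds moved at that saddle point? The three forming and breaking bonds have made 41% of their change in bond order at the transition state, on average: by that measure (under 40% early, over 60% late) it is central; where it lies on the way, in per cent of the stretch, is another measure.

How high is the climb to it? The calculation gives a 15.3 kcal/mol barrier in electronic energy above the minimum at the reactant end of the path at B3LYP-D3(BJ)/def2-SVP in the gas phase. Beside that stands a 25.7 kcal/mol barrier in electronic energy above the minimum at the reactant end of the path at ωB97M-V/def2-TZVP//B3LYP-D3(BJ)/def2-SVP in the gas phase.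

The path runs in one stage.

Do H7-C7 and H7-C8 change together or one after the other? Along the path H7-C7 and H7-C8 change together. At the transition state, H7-C7 and H7-C8 are about equally far along.

And where does C3-S4 stand against those two at the transition state? At the transition state, C3-S4 is further along than H7-C8, and C3-S4 is further along than H7-C7 at the transition state.

Now I read H7-C8, H7-C7 and C3-S4 once more. The point at 98% of the stretch of the path in which the bonds change has an electronic energy at B3LYP-D3(BJ)/def2-SVP in the gas phase of 8.3 kcal/mol below the minimum at the reactant end of the path, with 1.11 Å for H7-C8 (bond order 0.87), 2.00 Å for H7-C7 (0.04), 2.74 Å for C3-S4 (0.06).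

The point at 98% of that stretch is not the path's end: its energy stands 11.3 kcal/mol above the minimum at the product end of the path. I get a reaction energy of -19.6 kcal/mol in electronic energy between the minima at the two ends of the path at B3LYP-D3(BJ)/def2-SVP in the gas phase.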